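`C=[CH:2][N:8]1[C:3](=C)[NH:1]1`

A vinyl group sits on N8, joined through its inner carbon C2, and a hydrogen sits on N1. N8 and N1 are neighbours in a three-membered ring whose third member is C3, and C3 carries an exocyclic methylene group. The step as drawn is `C=[CH:2][N:8]1[C:3](=C)[NH:1]1>>C=[CH:2][N@H+:1]1[C:3](=C)[N-:8]1`. Its class: steps of two public data sets, computed anew, in which bonds between the same elements form, break and change their order in the same pattern.

Which bonds change between these atoms? The vinyl group changes nitrogen. N8-C2 breaks and N1-C2 forms, in the same step, with C2 as the carbon that passes from one ring nitrogen to its neighbour. One bond forms and one breaks, and reactant and product are isomers.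

What stays as drawn? The vinyl group keeps its carbon-carbon double bond, and C2 keeps its hydrogen and its terminal methylene end. The hydrogen on N1 stays on N1. C3 keeps its exocyclic methylene group and its two bonds into the ring, and the ring itself is drawn with N1, N8 and C3 on both sides.

How many bonds does each nitrogen have at the start? N1 has three as drawn: to its hydrogen, to N8 and to C3. N8 has three as well: to C2, to N1 and to C3. Both are neutral, and the reactant carries no formal charge.

What is new in the product? The new bond is N1-C2. N1 now bears the vinyl group and its hydrogen beside its two ring bonds, four bonds in all, with a formal positive charge, and it is drawn as a stereocentre. N8 bears two bonds, both within the ring, with a formal negative charge.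

Barriers from the minimum at the reactant end of the path, in electronic energy, in the gas phase, on geometries optimised at B3LYP-D3(BJ)/def2-SVP. The barrier of this step: 66.4 kcal/mol at B3LYP/def2-SVP; 66.8 kcal/mol at B3LYP-D3(BJ)/def2-SVP; the move, +0.4 kcal/mol. Among the 59 steps of its class computed alike the median move is +0.3 kcal/mol; between -0.6 kcal/mol and +0.7 kcal/mol lie eight of ten: this step lies inside that span. A small median move, +0.3 kcal/mol: what counts on a next step of this class computed alike is the allowance, 0.9 kcal/mol around the barrier at B3LYP/def2-SVP with the median added: it held in eight of ten or more of these steps. On this step itself 66.4 kcal/mol with the median added gives 66.7 kcal/mol, 0.1 kcal/mol from the 66.8 kcal/mol at B3LYP-D3(BJ)/def2-SVP: within that allowance; with nothing added the two barriers lie 0.4 kcal/mol apart; this step is itself among the 59 steps counted.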